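`COC(=O)C[C:4]1=[CH:9][CH2:8]N(C)[CH2:1]1`

The ring nitrogen carries a methyl group and is bonded to C1 and C8, two saturated carbons that bear H1 and H8. C1 is joined to C4, which carries the side chain with the ester group. C8 is joined to C9, and C4 and C9 share the ring's double bond. The reaction as drawn is `COC(=O)C[C:4]1=[CH:9][CH2:8]N(C)[CH2:1]1>>COC(=O)C[c:4]1[cH:9][cH:8]n(C)[cH:1]1.[H][H]`. The step drawn here, read from left to right, is a loss of dihydrogen from a five-membered ring (a 1,4-elimination across the ring). Read from the drawing, H8-H1 forms, while C1-H1 and H8-C8 break. C8-C9 and C4-C1 gain double-bond character, and C9-C4 drops to a single bond.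

The forecaster reasoned that the cyclic six-electron system gained by the ring would offset the two carbon-hydrogen bonds lost. It judged that this gain would be clearly smaller in a pyrrole than in a benzene. It also reasoned that the bond in a free hydrogen molecule would be weaker than the two carbon-hydrogen bonds combined. The forecaster concluded that the step would end slightly uphill in electronic energy. For the climb, the forecaster reasoned that two strong bonds to carbon would have to stretch far before the hydrogens could bond to each other. The forecaster thought that the methylene would insulate the side chain on C4 from the ring.

The level is ωB97M-V/def2-TZVP//B3LYP-D3(BJ)/def2-SVP in the gas phase and the energies are given in electronic energy, unless something else is named; a barrier is counted from the reactant at its lowest located minimum. The calculation gives a barrier of 47.9 kcal/mol in electronic energy above the reactant at its lowest located minimum at ωB97M-V/def2-TZVP//B3LYP-D3(BJ)/def2-SVP in the gas phase. The blind forecast of 42.0 kcal/mol for the barrier in electronic energy above the reactant at its lowest located minimum at ωB97M-V/def2-TZVP//B3LYP-D3(BJ)/def2-SVP in the gas phase was 5.9 kcal/mol too low.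

The climb can also be counted from a second starting point. From there it comes to a barrier of 47.9 kcal/mol in electronic energy above the minimum at the reactant end of the path at ωB97M-V/def2-TZVP//B3LYP-D3(BJ)/def2-SVP in the gas phase.

The same geometries can also be taken to other levels of theory. On the geometries optimised at B3LYP-D3(BJ)/def2-SVP, the saddle point's and those of the minima on both sides, the barrier in electronic energy above the reactant at its lowest located minimum in the gas phase comes to 45.9 kcal/mol at B3LYP-D3(BJ)/def2-SVP, 50.6 kcal/mol at M06-2X/6-31G(d), 49.3 kcal/mol at ωB97X-D/def2-SVP and 47.9 kcal/mol at ωB97M-V/def2-TZVP. Next comes the shift against the level of the geometries themselves. In electronic energy in the gas phase, the change from B3LYP-D3(BJ)/def2-SVP to M06-2X/6-31G(d)//B3LYP-D3(BJ)/def2-SVP raises the barrier, counted from the reactant at its lowest located minimum, by 4.6 kcal/mol. Likewise, in electronic energy in the gas phase, the change from B3LYP-D3(BJ)/def2-SVP to ωB97X-D/def2-SVP//B3LYP-D3(BJ)/def2-SVP raises the barrier, counted from the reactant at its lowest located minimum, by 3.4 kcal/mol.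

What remains is where the step leads. The path ends with a reaction energy in electronic energy between the minima at the two ends of the path at ωB97M-V/def2-TZVP//B3LYP-D3(BJ)/def2-SVP in the gas phase that comes to 5.3 kcal/mol. Beside it stands a reaction energy in electronic energy between the minima at the two ends of the path at B3LYP-D3(BJ)/def2-SVP in the gas phase that comes to 3.5 kcal/mol. The step also has a reaction energy in electronic energy between the separate, relaxed molecules of the two sides at ωB97M-V/def2-TZVP//B3LYP-D3(BJ)/def2-SVP in the gas phase that comes to 6.9 kcal/mol. The blind forecast of 4.0 kcal/mol for the reaction energy in electronic energy between the separate, relaxed molecules of the two sides at ωB97M-V/def2-TZVP//B3LYP-D3(BJ)/def2-SVP in the gas phase was 2.9 kcal/mol too low.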